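In `[BH3-:3][NH3+:8].C/[CH:4]=[N:7]/C>>[BH2:3][NH2:8].C[CH2:4][NH:7]C`, B3 bears H3 and two other hydrogens, N8 bears H8 and two other hydrogens, and these two atoms are joined to each other, while C4 bears a methyl group and one hydrogen and N7 bears a methyl group. As drawn, from left to right, this step is a transfer of two hydrogens from an amine borane to an imine. The amine borane is drawn with a formal negative charge on B3 and a formal positive charge on N8. In the imine, C4 and N7 share the double bond. H8 passes from N8 to N7: H8-N8 breaks and H8-N7 forms. H3 passes from B3 to C4: B3-H3 breaks and H3-C4 forms. C4-N7 drops to a single bond. The boron product is drawn uncharged, with two hydrogens each on B3 and N8. The other product is an amine: N7 bears the former H8, a methyl group and C4, and C4 bears a methyl group and two hydrogens, one of them the former H3. Barriers are told in electronic energy, at B3LYP-D3(BJ)/def2-SVP; every barrier is taken from the separated molecules; a solvent model enters by single points alone, on the geometries optimised in the gas phase. From the gas phase to a conductor-like polarizable continuum model of acetonitrile this step's barrier goes from 5.2 kcal/mol to 15.0 kcal/mol; that makes a shift of +9.8 kcal/mol. Among the steps counted for the class, 117 in all, eight of ten shifts lie from +6.9 kcal/mol to +11.1 kcal/mol, around a median of +9.4 kcal/mol; this step, itself counted, lies within that span. If a further step of this class is in question, its barrier in the gas phase plus 9.4 kcal/mol stands for the one in the conductor-like model of acetonitrile, the margin being 2.5 kcal/mol, the farthest that the span runs from its median; no error of a continuum model is in that margin, only the spread of the shift. With this step's own numbers the rule reads 5.2 kcal/mol plus 9.4 kcal/mol, or 14.6 kcal/mol; the barrier computed in the conductor-like model of acetonitrile is 15.0 kcal/mol, so that 0.4 kcal/mol lies between the two, inside the margin; with nothing added the gap would be 9.8 kcal/mol. With the geometries unchanged, a better level, ωB97M-V/def2-TZVP, gives this step a gas-phase barrier of 12.7 kcal/mol.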